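I start with what is drawn. The reactant is `N[c:3]1[n:1][n:9][nH][c:8]1N`, a five-membered ring of two carbons and three nitrogens. C3 carries an amino group. C8 carries an amino group too. C3 is joined to N1, N1 to N9, and N9 to the ring nitrogen that bears a hydrogen. That nitrogen is joined to C8, and C8 is joined to C3.

Now the product, `N[C:3]1=[N:1][N:9]2N[C:8]21N`. C8-N9 forms across the ring. No bond breaks. The new bond cuts the five-membered ring into two fused rings. One has three atoms: C8, N9 and the nitrogen with the hydrogen. The other has four atoms: C3, N1, N9 and C8. C8 now has four single bonds, one of them to its amino group. The reacting atoms C8 and N9 at the transition state make a ring of three with the bridging nitrogen.

What would I expect before seeing any number? The forecaster reasoned that the ring's delocalised stabilisation would have to be given up entirely on the way to the top. It thought that the fused product should sit very high above the reactant. The forecaster judged that neither amino group would help the forming bond, and that no proton transfer or charge separation would assist. The barrier should then come close to the whole cost of reaching a product-like geometry. The forecaster argued that the new bond would have to be largely made before the energy stops climbing, so it expected a late transition state. With only a single new bond to make, it expected one continuous climb and descent.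

I need conventions before I follow the path. On energies: what follows is electronic energy at B3LYP-D3(BJ)/def2-SVP in the gas phase wherever nothing else is named, with each barrier counted from the minimum at the reactant end of the path. On bonding: by bond order is meant the Wiberg bond order in the IAO basis, by charge the IAO charge.

How high is the top? The calculation gives a 92.4 kcal/mol barrier in electronic energy above the minimum at the reactant end of the path at B3LYP-D3(BJ)/def2-SVP in the gas phase. Beside it stands an 89.2 kcal/mol barrier in electronic energy above the minimum at the reactant end of the path at ωB97M-V/def2-TZVP//B3LYP-D3(BJ)/def2-SVP in the gas phase. On the height: the blind forecast of 70.0 kcal/mol for the barrier in electronic energy above the minimum at the reactant end of the path at B3LYP-D3(BJ)/def2-SVP in the gas phase came out 22.4 kcal/mol too low.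

Where on the path does the top sit? The calculation finds that the transition state lies at 24% of the stretch of the path in which the bonds change. On the position: the blind forecast that the transition state would be late does not hold: judged by how far the bond changes have come, the transition state is early.

Now I walk on toward the product end and watch the contact between C8 and N9. How long is it, and how much bond is there? Beyond the top, 47% into the stretch of the path in which the bonds change, the electronic energy at B3LYP-D3(BJ)/def2-SVP in the gas phase stands at 89.2 kcal/mol above the minimum at the reactant end of the path; C8-N9 is 1.81 Å long (bond order 0.60).

Next I look close to the product end. The same two atoms are what to watch, and the energy beside them. There, 89% into that stretch the energy stands at 76.7 kcal/mol; C8-N9 is 1.58 Å long (bond order 0.82).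

One question is left, the shape of the path as a whole. On that: the blind forecast that the path would run in one stage holds: the path has a single stage.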